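`COC[N:9]=[N+:2]=[N-:5].C[C:8](C)=[CH:7]C(=O)C(F)(F)F`

The ring of reacting atoms at the saddle point has five members, N9, N2, N5, C8 and C7, and it belongs to the reaction `COC[N:9]=[N+:2]=[N-:5].C[C:8](C)=[CH:7]C(=O)C(F)(F)F>>COC[N:9]1[N:2]=[N:5][C:8](C)(C)[C@@H:7]1C(=O)C(F)(F)F`. As drawn, from left to right, this step is a 1,3-dipolar cycloaddition of an azide to an alkene.

Read from the left, the azide carries a methoxymethyl group on N9, and N5 stands at the open end of its chain of three nitrogen atoms. In the second molecule, C8 bears two methyl groups, while C7 bears one hydrogen and a carbonyl group that ends in a trifluoromethyl group. Two bonds form in the drawn product, N9-C7 and N5-C8, and they close a ring of five atoms. C7-C8 drops to a single bond. N9-N2 drops to a single bond as well. The drawing tells which atoms link up, and it carries no energy. How high is the saddle point of this step above the starting molecules? How far does that figure differ from one level of theory to another? And what separates the two sides of the equation?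

The saddle point and the minima on both sides were optimised once, at B3LYP-D3(BJ)/def2-SVP in the gas phase. Every other level named below is a single point on those geometries. Here the level is B3LYP-D3(BJ)/def2-SVP in the gas phase, energies are told in electronic energy and a barrier is measured from the separated molecules, save where something else is named.

For this step the calculation arrives at a barrier that comes to 13.7 kcal/mol in electronic energy above the separated molecules at B3LYP-D3(BJ)/def2-SVP in the gas phase. The first single point, in the same basis set, yields a barrier that comes to 23.3 kcal/mol in electronic energy above the separated molecules at B3LYP/def2-SVP//B3LYP-D3(BJ)/def2-SVP in the gas phase. The second, with another functional and another basis set, yields a barrier that comes to 20.5 kcal/mol in electronic energy above the separated molecules at M06-2X/6-311+G(d,p)//B3LYP-D3(BJ)/def2-SVP in the gas phase. The third yields a barrier that comes to 22.0 kcal/mol in electronic energy above the separated molecules at ωB97M-V/def2-TZVP//B3LYP-D3(BJ)/def2-SVP in the gas phase.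

Now the two ends of the step, with the azide and the alkene on one side and the ring on the other. The relaxed structures give a -25.4 kcal/mol reaction energy in electronic energy between the separate, relaxed molecules of the two sides at B3LYP-D3(BJ)/def2-SVP in the gas phase. From the first single point comes a -15.8 kcal/mol reaction energy in electronic energy between the separate, relaxed molecules of the two sides at B3LYP/def2-SVP//B3LYP-D3(BJ)/def2-SVP in the gas phase. The second brings a -29.0 kcal/mol reaction energy in electronic energy between the separate, relaxed molecules of the two sides at M06-2X/6-311+G(d,p)//B3LYP-D3(BJ)/def2-SVP in the gas phase. The third brings a -28.2 kcal/mol reaction energy in electronic energy between the separate, relaxed molecules of the two sides at ωB97M-V/def2-TZVP//B3LYP-D3(BJ)/def2-SVP in the gas phase.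

What remains is how far each single point stands from the level of the geometry, taken on the barrier. Going from B3LYP-D3(BJ)/def2-SVP to B3LYP/def2-SVP//B3LYP-D3(BJ)/def2-SVP, in electronic energy in the gas phase, raises the barrier, counted from the separated molecules, by 9.6 kcal/mol. For the second single point, going from B3LYP-D3(BJ)/def2-SVP to M06-2X/6-311+G(d,p)//B3LYP-D3(BJ)/def2-SVP, in electronic energy in the gas phase, raises the barrier, counted from the separated molecules, by 6.8 kcal/mol. For the third, going from B3LYP-D3(BJ)/def2-SVP to ωB97M-V/def2-TZVP//B3LYP-D3(BJ)/def2-SVP, in electronic energy in the gas phase, raises the barrier, counted from the separated molecules, by 8.3 kcal/mol.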